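`Cl[B:4](Cl)[CH2:6]/[CH:5]=[CH:9]/c1ccncc1>>Cl[B:4](Cl)[C@@H:9](c1ccncc1)[CH:5]=[CH2:6]`

`C[Si](C)(C)/[CH:9]=[CH:5]/[CH2:6][B:4](Cl)Cl>>C[Si](C)(C)[C@H:9]([CH:5]=[CH2:6])[B:4](Cl)Cl`

One class holds both reactions shown: taken from left to right as drawn, either one is a 1,3-borotropic shift of an allylboron compound.

One group separates the two reactions: the substituent on C9 is a pyridine ring in the 4-pyridyl member and a trimethylsilyl group in the trimethylsilyl member. On the left-hand side of each reaction stands an allylboron compound: B4, bearing two chlorine atoms, is bonded to the methylene carbon C6, and C6 is joined to C5, which has a double bond to C9. On the right-hand side stands an isomer in which B4 is bonded to C9, and C5 and C6 form a terminal vinyl group on C9. In both members the right-hand side has the new bond B4-C9, and the bond B4-C6 is lost. C5-C9 drops to a single bond, and C6-C5 rises to a double bond. The changed group is bonded directly to C9, an atom whose bonds change, on both sides: through the ring carbon opposite the nitrogen in the 4-pyridyl member, through silicon in the trimethylsilyl member. On the left-hand side, C5 and C6 lie between C9 and B4; on the right-hand side, the group and B4 are both on C9.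

The structures of reactants and products were optimised once, in the gas phase, and both media use them; the reaction energies compared are electronic ones, from the single level B3LYP-D3(BJ)/def2-SVP; which member has the lower, that is the more negative, reaction energy is said only for differences above 1.0 kcal/mol; either member's reaction energy is a difference between the reactant and the product, each at its lowest located minimum: right-hand side less left-hand side.

For the reaction energy in the gas phase the calculation returns 6.0 kcal/mol for the 4-pyridyl member and -5.6 kcal/mol for the trimethylsilyl member: the trimethylsilyl member is lower in reaction energy by 11.6 kcal/mol.

The 4-pyridyl member has a reaction energy of 6.3 kcal/mol in a conductor-like polarizable continuum model of toluene, the trimethylsilyl member one of -5.8 kcal/mol; the two differ by 12.1 kcal/mol, with the trimethylsilyl member the lower.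

Subtracting the 4-pyridyl member's reaction energy from the trimethylsilyl member's gives the energy of a formal exchange: the trimethylsilyl member's reaction forwards, the 4-pyridyl member's backwards.

The step from the gas phase to the conductor-like model of toluene changes the reaction energy of the 4-pyridyl member by +0.3 kcal/mol and that of the trimethylsilyl member by -0.2 kcal/mol: the difference goes from -11.6 kcal/mol to -12.1 kcal/mol, a change of 0.5 kcal/mol.

In this class, where 88 pairs of 89 reactions are counted, this change of medium shifts a reaction energy by 0.2 kcal/mol and the difference within a pair by 0.2 kcal/mol, median sizes; in eight pairs out of ten the difference changes by at most 0.4 kcal/mol; of 69 pairs with a lower member in the gas phase, that member is still the lower in the conductor-like model of toluene in 69, the other one in none, and the call is too close in none; this pair was itself counted.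

In the case of one more pair from this class, no correction is applied: the difference in the gas phase is taken over in the conductor-like model of toluene, and eight times out of ten that misses by 0.4 kcal/mol or less; the ranking is kept in 69 of 69 ranked pairs; single reaction energies are shifted no more than differences in this class: 0.2 kcal/mol against 0.2 kcal/mol in the median; the counts compare one setting with the other and give no verdict on the continuum model.

Held against that rule, this pair's difference changes by 0.5 kcal/mol, outside the rule's 0.4 kcal/mol; the trimethylsilyl member stays the lower member, in the gas phase and in the conductor-like model of toluene.

How often such an estimate holds was counted on some computed cases of the class; for further cases it may hold less often.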